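Before a fork can be judged, it has to be clear what its two branches have in common. Both start from the same pair of molecules, `O=[C:6]=[C:5](F)F` and `CC(C)[C:3]#[C:9]C`. In the fluorinated molecule, C6 is the carbonyl carbon and C5 carries both fluorines. In the other, C3 and C9 are joined by the triple bond; C3 bears the isopropyl group and C9 the methyl group. Each path ends in a four-membered ring with one carbonyl group, two fluorines on one carbon and one remaining carbon-carbon double bond. On both, C5-C6 drops to a single bond, and C3-C9 is drawn triple on one side and double on the other.

What, then, is actually in dispute? Only the pairing: which carbon of the triple bond ends up on the carbonyl carbon. The heavier-group carbon to carbonyl carbon path is drawn as `O=[C:6]=[C:5](F)F.CC(C)[C:3]#[C:9]C>>CC(C)[C:3]1=[C:9](C)[C:5](F)(F)[C:6]1=O`. Here C6-C3 is a new bond and C5-C9 is the other, and the product is `CC1=C(C(C)C)C(=O)C1(F)F`. The lighter-group carbon to carbonyl carbon path is drawn as `O=[C:6]=[C:5](F)F.CC(C)[C:3]#[C:9]C>>CC(C)[C:3]1=[C:9](C)[C:6](=O)[C:5]1(F)F`. Here C6-C9 is a new bond and C5-C3 is the other, and the product is `CC1=C(C(C)C)C(F)(F)C1=O`.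

Three things have to be known. How far have the new bonds come at each transition state? What barrier does each path have? And where do the two transition states differ?

The bonds come first, and a claim about them needs a definition. By bond order is meant the Wiberg bond order in the IAO basis, by charge the IAO charge, at B3LYP-D3(BJ)/def2-SVP. Take the heavier-group path: C6-C3 has made 33% of its change in bond order at the transition state of the heavier-group carbon to carbonyl carbon path, and C5-C9 has made 7% of its change in bond order. Now the lighter-group path, under the same question: C6-C9 has made 34% of its change in bond order at the transition state of the lighter-group carbon to carbonyl carbon path, and C5-C3 has made 7% of its change in bond order. Where do these saddle points lie along their paths? The transition state is early in both paths.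

Only now is it fair to ask about heights, and a height means nothing until its zero is named. Unless something else is named, barriers are counted from the separated molecules and given in electronic energy, in the gas phase, at ωB97M-V/def2-TZVP//B3LYP-D3(BJ)/def2-SVP. Both paths start from the same separated pair, and that common zero is what allows a direct comparison. In the calculation, going from the lighter-group carbon to carbonyl carbon path to the heavier-group carbon to carbonyl carbon path raises the barrier in electronic energy above the separated molecules at ωB97M-V/def2-TZVP//B3LYP-D3(BJ)/def2-SVP in the gas phase by 1.1 kcal/mol, from 1.4 kcal/mol to 2.5 kcal/mol. Put as a ranking of the two, the lighter-group carbon to carbonyl carbon path is favoured over the heavier-group carbon to carbonyl carbon path, of the paths computed.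

A gap alone says nothing about its source, so what separates the two transition states? Begin with the new bonds, one path at a time. At the transition state of the heavier-group carbon to carbonyl carbon path, C6-C3 is further along than C5-C9, and at the transition state of the lighter-group carbon to carbonyl carbon path, C5-C3 is less advanced than C6-C9.

What about the carbons that came from the triple bond? The lighter-group path has a charge of 0.00 e on C9 at the transition state of the lighter-group carbon to carbonyl carbon path and a charge of 0.05 e on C3. The heavier-group path has a charge of -0.01 e on C3 at the transition state of the heavier-group carbon to carbonyl carbon path and a charge of 0.05 e on C9. And the carbons of the other molecule? The two paths are about the same in the charge on C5 and the charge on C6, all at the transition state.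

Do the two products differ in energy? The reaction energy in electronic energy between the separate, relaxed molecules of the two sides at ωB97M-V/def2-TZVP//B3LYP-D3(BJ)/def2-SVP in the gas phase on the lighter-group carbon to carbonyl carbon path, -75.7 kcal/mol, and that on the heavier-group carbon to carbonyl carbon path, -76.1 kcal/mol, are about the same.

One check remains, on the method that supplied the geometries: the barrier in electronic energy above the separated molecules at B3LYP-D3(BJ)/def2-SVP in the gas phase on the lighter-group carbon to carbonyl carbon path, -2.3 kcal/mol, and that on the heavier-group carbon to carbonyl carbon path, -1.7 kcal/mol, are about the same.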